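A fluorine sits on one end of a ketene, and in the other molecule a methylene group separates an aldehyde carbon from an acetal carbon with two methoxy groups: `O=[C:9]=[CH:6]F.COC(C[CH:3]=[O:1])OC>>COC(C[C@H:3]1[C@@H:6](F)[C:9](=O)[O:1]1)OC`.

As drawn, from left to right, this step is a [2+2] cycloaddition of a ketene with a carbonyl compound to a beta-lactone.

Which molecule carries the fluorine? It is the ketene, `O=[C:9]=[CH:6]F`. C9 is the central carbon of its chain of double bonds: it carries one double bond to its own oxygen and another to C6. C6 is the end carbon of that chain and bears one fluorine and one hydrogen.

Which molecule carries the carbonyl group that reacts? It is the aldehyde, `COC(C[CH:3]=[O:1])OC`. C3 and O1 make up the aldehyde group: C3 carries one hydrogen and a double bond to O1. On its other side C3 is joined to the methylene group. The methylene group is joined to the acetal carbon, which bears two methoxy groups and one hydrogen. None of the bonds in this side chain changes.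

Which bonds change between the labelled atoms? Two bonds form in this step. C6-C3 forms between the fluorine-bearing carbon of the ketene and the aldehyde carbon. C9-O1 forms between the central carbon of the ketene and the aldehyde oxygen. C6-C9 drops to a single bond, and C3-O1 drops to a single bond. The outer oxygen on C9 keeps its double bond.

What is new in the product? The product `COC(C[C@@H:3]1[O:1][C:9](=O)[C@@H:6]1F)OC` holds a new four-membered ring of three carbons and one oxygen. In that ring C9 bears the carbonyl oxygen, C6 bears fluorine and hydrogen, and C3 bears hydrogen and the acetal side chain. As drawn, C3 and C6 each have a defined configuration.

In this class two molecules meet at the saddle point; level, geometries and harmonic frequencies: B3LYP-D3(BJ)/def2-SVP, gas phase; both barriers count from the separated molecules. Added here is the change in zero-point energy, the energy that a molecule's vibrations keep even at absolute zero. The barrier goes from 12.4 kcal/mol in electronic energy to 14.3 kcal/mol with zero-point energy: by +1.9 kcal/mol. In the 380 reactions counted for this class the median correction is +1.6 kcal/mol, four in five from +1.2 kcal/mol to +1.9 kcal/mol. Adding 1.6 kcal/mol to the electronic barrier of each of these reactions gave the one with zero-point energy to within 0.4 kcal/mol in at least four cases in five: the margin to keep. This reaction's own sum, 14.0 kcal/mol, misses the computed 14.3 kcal/mol by 0.3 kcal/mol: inside the margin.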